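Notes to self on the cyclopropanol plus imine step. What the forecaster could see: the two reactants `C[C:2]1([OH:4])C[CH2:6]1` and `[NH:7]=[CH2:5]`, the product `C[C:2](C[CH2:6][CH2:5][NH2:7])=[O:4]`, and the bonds that change. What it could not see: any length, bond order or energy from the calculation.

Reading the drawings myself. In the reactant, O4 carries H4 and sits on C2, which is a member of a three-membered ring along with C6. The other reactant has a double bond between C5 and N7. In the product the small ring is gone, C2 and O4 make a ketone, C6 is bonded to C5, and N7 carries the former H4 as part of an amine. Two bonds form, C5-C6 and N7-H4. Two bonds break, C6-C2 and O4-H4. C2-O4 rises to a double bond and C5-N7 drops to a single bond. At the transition state the reacting atoms make a ring of six atoms.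

Now the forecast. The forecaster reasoned that cleaving a carbon-carbon single bond is costly and that the imine carbon would take up a nucleophile only reluctantly until its nitrogen has the proton. Against that, the forecaster argued that the basic nitrogen would bind the hydroxyl group and so stabilise the transition state. It reasoned too that the bent ring bonds should be high in energy and that the oxygen lone pair would push as the proton leaves. Weighing these, the forecaster concluded on its value for the barrier. For the proton, the forecaster thought that handing it to nitrogen would activate both partners. It expected, though, that charge separation would be expensive with no surroundings to help, so the proton should be shared between the two heteroatoms. The forecaster expected a large release of energy, and it inferred that the transition state should look like the reactants. H4 was expected to sit closer to O4 than to N7, and the forecaster guessed an early transition state.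

Bond orders (Wiberg, IAO basis) and IAO charges are ours, at B3LYP-D3(BJ)/def2-SVP on the geometries of the RGD1 data set. The saddle point and the energies are that set's own: electronic energies at B3LYP-D3/TZVP in the gas phase, each side as the set optimised it, each molecule on its own. The set assigned the saddle point to this reaction with a trained classifier, and it reports no path followed from it at a DFT level.

The proton comes up as my opening question about the geometry. The optimised saddle point has O4-H4 measuring 1.34 Å at the transition state. On that oxygen-side distance: the forecast of 1.15 Å for O4-H4 was 0.19 Å too short. On the nitrogen side the same structure has N7-H4 measuring 1.17 Å. The forecast of 1.38 Å for N7-H4 was 0.21 Å too long. In bond-order terms, the bond order of N7-H4 at the transition state, 0.57, is larger than that of C5-C6, 0.28, and the bond order of C6-C2 at the transition state, 0.52, is larger than that of O4-H4, 0.31.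

The carbon skeleton next. The ring bond and the new carbon-carbon contact show C6-C2 measuring 1.89 Å at the transition state and C5-C6 measuring 2.52 Å.

Then the energies. For the climb the data set has a barrier above the separate reactants that comes to 26.1 kcal/mol. As for the barrier height, the blind forecast of 27.0 kcal/mol for the barrier was 0.9 kcal/mol too high, which counts as a hit. Between the two sides the calculation finds a -47.1 kcal/mol reaction energy. The way back has a reverse barrier above the product that comes to 73.2 kcal/mol.

Finally, how far each bond has come. For the two bonds to H4: O4-H4 has made 64% of its change in bond order at the transition state, and N7-H4 has made 62% of its change in bond order. For the two carbon-carbon bonds: C6-C2 has made 46% of its change in bond order, and C5-C6 has made 28% of its change in bond order. Over all of them, the four forming and breaking bonds have made 50% of their change in bond order on average. Regarding the look of the saddle point, the blind forecast that the transition state would be early does not hold: the transition state is central.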